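`Fc1ccc([C:2]#[N+:9][S-:1])cc1.C[C:5]#[C:3]Br`

Which bonds change when this nitrile sulfide meets this bromoalkyne, and how high is the barrier?

Two bonds have to be made, C2-C3 and S1-C5, and this is the reaction that carries them: `Fc1ccc([C:2]#[N+:9][S-:1])cc1.C[C:5]#[C:3]Br>>C[c:5]1[s:1][n:9][c:2](-c2ccc(F)cc2)[c:3]1Br`. No bond on the drawing breaks, yet two triple bonds are altered: C2-N9 and C3-C5 are drawn triple on the left side and stand as ring bonds on the right.

Take the reactant that holds the sulfur, `Fc1ccc([C:2]#[N+:9][S-:1])cc1`. Read along its chain: C2 carries the fluorophenyl ring, with the fluorine opposite the point of attachment, C2 is triple-bonded to N9, and N9 is bonded to S1. N9 carries a formal plus charge and S1 a formal minus charge. The two ends of that three-atom chain are C2 and S1, and those are the atoms that take up new bonds.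

Now the other reactant, `C[C:5]#[C:3]Br`. Its triple bond joins C3, which carries the bromine, to C5, which carries the methyl group. Each of these two carbons takes up one new bond.

Lay the two side by side and the pairing can be read off the drawing: C2 bonds to C3, and S1 bonds to C5. The carbon with the bromine ends up next to the carbon with the fluorophenyl ring, and the carbon with the methyl group ends up next to the sulfur.

Walk around the product, `C[c:5]1[s:1][n:9][c:2](-c2ccc(F)cc2)[c:3]1Br`: S1, N9, C2, C3, C5 and back to S1. That is a five-membered ring, with three of its atoms from the chain and two from the triple bond of the other reactant. The nitrogen and the sulfur stay joined, as they were in the reactant. The bromine, the methyl group and the fluorophenyl ring all stay on the carbons that carried them. In the product as drawn, no atom carries a formal charge.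

What remains is the height of the barrier on the way from the two reactants to that ring.

Each number in a solvent rests on single points at the gas-phase geometries, in electronic energy at B3LYP-D3(BJ)/def2-SVP, and is set against the gas phase; the barrier is counted from the complex of the two partners; up to 0.5 kcal/mol counts as about the same.

For this step the calculation finds a barrier of 17.0 kcal/mol in the gas phase.

In the conductor-like model acetonitrile raises the barrier by 1.2 kcal/mol and toluene raises it by 0.5 kcal/mol: the second counts as about the same as in the gas phase.

In SMD acetonitrile raises the barrier by 1.0 kcal/mol and toluene raises it by 0.6 kcal/mol.

Which of the two continuum models is used, the conductor-like one or SMD, moves the barrier by no more than 0.5 kcal/mol for either solvent.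

Charges are IAO charges.

The labelled atoms are, as drawn, S1 and N9 of the chain, C2 with the fluorophenyl ring, C3 with the bromine and C5 with the methyl group; at them C2-C3 forms, S1-C5 forms, and C2-N9 and C3-C5 are the triple bonds that become ring bonds.

The labelled atoms bear about as much charge, whatever its sign, at the transition state as at the reactant end of the path.

In every 100 steps computed alike whose labelled atoms bear about as much charge, signs aside, at the transition state, acetonitrile in the conductor-like model lowers the barrier in 47, raises it in 18 and leaves it about the same in 35: this step belongs to the 18 with the higher barrier; in SMD acetonitrile raises this step's barrier.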